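What did the forecaster have to go on? It had the two drawn structures, `C[C:4]1(C)O[CH:8]=[C:1](O)[C:7]1=[O:6]` and `C[C:4]1(C)O[C@@H:8]1[C:1](O)=[C:7]=[O:6]`, the bonds that change, and the level and medium of the calculation. It had no energy, no length and no bond order.

What do the drawings show? In the reactant C4 carries two methyl groups and sits in a ring of five atoms, bonded to the ring oxygen and to C7. In the product C4 is bonded to C8 in a ring of three atoms that keeps the same oxygen. C4-C8 forms and C4-C7 breaks. The reacting atoms C4, C7, C1 and C8 make up a ring of four atoms at the saddle point.

How did the forecaster reason toward a barrier? The forecaster reasoned that the reactant is stabilised by delocalisation over the hydroxyl group, the ring double bond and the carbonyl group. It reasoned that the product gives this up and takes on a three-membered ring and a ketene unit. The forecaster thought that the two methyl groups might support positive character on C4, and that the shared oxygen would hold C4 and C8 close. In the forecaster's view these helps were minor, so the step should be costly and strongly uphill.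

What did that imply for the saddle point? The forecaster inferred that the transition state should look like the product. It expected the new bond to be largely made and the old one to be well stretched.

What are the numbers that follow? The energies are the RGD1 data set's own, at B3LYP-D3/TZVP; the set assigned the saddle point to this reaction with a trained classifier and reports no path followed from it at a DFT level; bond orders and charges are ours, at B3LYP-D3(BJ)/def2-SVP on the data set's geometries. For the energies, what follows is electronic energy at B3LYP-D3/TZVP in the gas phase wherever nothing else is named, with each barrier counted from the reactant as the data set optimised it on its own. For the bonding, by bond order is meant the Wiberg bond order in the IAO basis, by charge the IAO charge, at B3LYP-D3(BJ)/def2-SVP on the data set's geometries.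

What does the saddle point look like? The calculation gives 1.87 Å for C4-C8 and 2.28 Å for C4-C7 at the transition state. It also gives C4-C8 with a bond order of 0.50 and C4-C7 with a bond order of 0.23. On how far each has come: C4-C8 stands at 53% of its change in bond order, and C4-C7 stands at 77% of its change in bond order. For the pair, on average the two forming and breaking bonds stand at 65% of their change in bond order.

What of the bonds around them? The calculation gives C7-C1 with a bond order of 1.47, C7-O6 with a bond order of 1.91 and C1-C8 with a bond order of 1.16. It puts a charge of 0.18 e on C4 and a charge of 0.33 e on C7.

How high is the climb? The calculation gives an 85.3 kcal/mol barrier in electronic energy at B3LYP-D3/TZVP in the gas phase (above the reactant as the data set optimised it on its own). Between the two sides it gives a reaction energy of 44.7 kcal/mol in electronic energy at B3LYP-D3/TZVP in the gas phase (between the molecules of the two sides, each as the data set optimised it on its own). For the way back it gives a reverse barrier of 40.5 kcal/mol in electronic energy at B3LYP-D3/TZVP in the gas phase (above the product as the data set optimised it on its own).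

What became of the guesses? On the forming bond: the blind forecast of 1.95 Å for C4-C8 at the transition state came out 0.08 Å too long, which counts as a hit. On the breaking bond: the forecast of 2.20 Å for C4-C7 came out 0.08 Å too short, which counts as a hit. On the position of the saddle point: the blind forecast that the transition state would be late holds: this is a late transition state. On the barrier: the blind forecast of 50.0 kcal/mol for the barrier in electronic energy at B3LYP-D3/TZVP in the gas phase (above the reactant as the data set optimised it on its own) came out 35.3 kcal/mol too low.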